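In `C/[CH:7]=[CH:8]\[CH2:3][O:1]/[CH:6]=[CH:5]/c1ccc([N+](=O)[O-])cc1>>C[C@H:7]([CH:8]=[CH2:3])[C@@H:5](c1ccc([N+](=O)[O-])cc1)[CH:6]=[O:1]`, one bond has to be made, C5-C7, and one has to be broken, O1-C3. What else does the drawing demand? Read the left side atom by atom. O1 carries C3 and C6, C6 is double-bonded to C5, and C5 bears the nitrophenyl group. C3 is joined to C8, and C8 is double-bonded to C7, the carbon with the methyl group. Going across, C6-O1 rises to a double bond and C3-C8 rises to a double bond, while C5-C6 drops to a single bond and C8-C7 drops to a single bond. As drawn, from left to right, this step is a Claisen-type [3,3]-sigmatropic rearrangement of an allyl vinyl or allyl aryl ether, sulfide or amine.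

What has to be known about the saddle point of this step? To begin with, where its geometry comes from: the saddle point and the minima on both sides were optimised at B3LYP-D3(BJ)/def2-SVP, in gas phase, and every other level named here is a single point on those geometries. At that saddle point the reacting atoms form a ring of six atoms, a chair. Two questions are open. How far does the barrier differ from level to level? And what is the reaction energy at each level?

What exactly is being counted? Unless something else is named, barriers are counted from the reactant at its lowest located minimum and given in electronic energy, in the gas phase, at B3LYP-D3(BJ)/def2-SVP.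

What does a change of basis set alone do? Going from B3LYP-D3(BJ)/def2-SVP to B3LYP-D3(BJ)/6-31G(d)//B3LYP-D3(BJ)/def2-SVP, in electronic energy in the gas phase, lowers the barrier, counted from the reactant at its lowest located minimum, by 1.6 kcal/mol. The next level carries another functional and another basis set. Going from B3LYP-D3(BJ)/def2-SVP to M06-2X/6-311+G(d,p)//B3LYP-D3(BJ)/def2-SVP, in electronic energy in the gas phase, raises the barrier, counted from the reactant at its lowest located minimum, by 5.7 kcal/mol. Now keep that functional and take the basis set of the first single point. Going from B3LYP-D3(BJ)/def2-SVP to M06-2X/6-31G(d)//B3LYP-D3(BJ)/def2-SVP, in electronic energy in the gas phase, raises the barrier, counted from the reactant at its lowest located minimum, by 7.4 kcal/mol. The remaining level keeps the basis set of the geometry and takes a third functional. Going from B3LYP-D3(BJ)/def2-SVP to PBE0-D3(BJ)/def2-SVP//B3LYP-D3(BJ)/def2-SVP, in electronic energy in the gas phase, raises the barrier, counted from the reactant at its lowest located minimum, by 3.7 kcal/mol.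

And the barriers themselves? The barrier in electronic energy above the reactant at its lowest located minimum in the gas phase, always with the saddle point and the minima on both sides as optimised at B3LYP-D3(BJ)/def2-SVP, comes to 25.4 kcal/mol at B3LYP-D3(BJ)/def2-SVP, 23.8 kcal/mol at B3LYP-D3(BJ)/6-31G(d), 31.1 kcal/mol at M06-2X/6-311+G(d,p), 32.8 kcal/mol at M06-2X/6-31G(d) and 29.1 kcal/mol at PBE0-D3(BJ)/def2-SVP.

What separates the two ends of the step? The geometry's own level gives a reaction energy of -10.2 kcal/mol at B3LYP-D3(BJ)/def2-SVP in the gas phase, in electronic energy, between the reactant and the product, each at its lowest located minimum. Beside it stands a reaction energy of -10.8 kcal/mol at B3LYP-D3(BJ)/6-31G(d)//B3LYP-D3(BJ)/def2-SVP in the gas phase, in electronic energy, between the reactant and the product, each at its lowest located minimum. The next single point brings a reaction energy of -12.9 kcal/mol at M06-2X/6-311+G(d,p)//B3LYP-D3(BJ)/def2-SVP in the gas phase, in electronic energy, between the reactant and the product, each at its lowest located minimum. Then comes a reaction energy of -11.4 kcal/mol at M06-2X/6-31G(d)//B3LYP-D3(BJ)/def2-SVP in the gas phase, in electronic energy, between the reactant and the product, each at its lowest located minimum. The remaining level gives a reaction energy of -11.0 kcal/mol at PBE0-D3(BJ)/def2-SVP//B3LYP-D3(BJ)/def2-SVP in the gas phase, in electronic energy, between the reactant and the product, each at its lowest located minimum.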